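The bonds that must break in `Fc1ccccc1[C@:8]12O[C@H:7]([CH:6]=[CH:5]1)[C:4](C(F)(F)F)=[C:3]2C(F)(F)F>>Fc1ccccc1-[c:8]1o[cH:7][c:4](C(F)(F)F)[c:3]1C(F)(F)F.[CH:5]#[CH:6]` are C8-C5 and C7-C6; every other change is one of bond order between atoms that are already joined. The reactant is a bicycle. A six-membered carbon ring runs through C8, C3, C4, C7, C6 and C5, and an oxygen bridge spans it from C8 to C7, so these two carbons are the bridgeheads. C3-C4 is drawn as a double bond, and C3 and C4 each carry a trifluoromethyl group. C6-C5 is the other double bond, and C5 and C6 each carry one hydrogen. C8 carries the ortho-fluorophenyl group, and C7 carries one hydrogen. Cutting C8-C5 and C7-C6 removes C5 and C6 as one two-carbon piece, which leaves as acetylene. The oxygen stays bonded to C8 and C7, so the five-membered ring of the oxygen, C8, C3, C4 and C7 stays intact and becomes the furan. Drawn with curved arrows, three electron pairs travel around the six-membered ring: the pair from C7-C6 ends up in C4-C7, the second pair of C3-C4 ends up in C8-C3, and the pair from C8-C5 ends up in C6-C5. The furan then has its double bonds at C8-C3 and C4-C7, with C3-C4 as the single bond between them, and C6-C5 is a triple bond. Read from right to left, the step is a cycloaddition of acetylene across C8 and C7 of the furan. One molecule gives two, no hydrogen moves, and no atom bears a formal charge on either side. The aryl group and both trifluoromethyl groups stay on their carbons. How high is the saddle point on this path?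

Each number in a solvent rests on single points at the gas-phase geometries, in electronic energy at B3LYP-D3(BJ)/def2-SVP, and is set against the gas phase; the barrier is counted from the minimum at the reactant end of the path; up to 0.5 kcal/mol counts as about the same. For this fragmentation the calculation finds a barrier of 34.7 kcal/mol in the gas phase. With the conductor-like model, acetonitrile raises the barrier by 0.6 kcal/mol; toluene raises it by 0.3 kcal/mol: the second counts as about the same as in the gas phase. With SMD, acetonitrile raises the barrier by 1.4 kcal/mol; toluene raises it by 1.3 kcal/mol. Between the conductor-like model and SMD the barrier differs most for toluene: by 1.0 kcal/mol, SMD's being the higher. Charges are IAO charges. The labelled atoms are the carbons C3, C4, C5, C6, C7 and C8 of the ring as drawn; at them C8-C5 and C7-C6 break, C8-C3 and C4-C7 rise to a double bond, C6-C5 rises to a triple bond and C3-C4 drops to a single bond. The labelled atoms bear 0.15 e more charge, whatever its sign, at the transition state than at the reactant end of the path. In every 100 steps computed alike whose labelled atoms bear over 0.10 e more charge, signs aside, at the transition state, acetonitrile in the conductor-like model lowers the barrier in 62, raises it in 17 and leaves it about the same in 21: this step belongs to the 17 with the higher barrier; in SMD acetonitrile raises this step's barrier.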